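Exam task: follow the reaction `CC(C)(C)[C:1]#[N+:4][N-:9]C.CC(=O)[C:6]#[CH:3]>>CC(=O)[c:6]1[n:9](C)[n:4][c:1](C(C)(C)C)[cH:3]1` from the reactant end of its path to the product end, and state how the bonds change and how high the barrier stands. As drawn, from left to right, this step is a 1,3-dipolar cycloaddition of a nitrile imine to an alkyne.

At the reactant end stand `C[N-][N+]#CC(C)(C)C` and `C#CC(C)=O`, two separate molecules. In `CC(C)(C)[C:1]#[N+:4][N-:9]C`, C1 carries the tert-butyl group and a triple bond to N4; N4 bears the formal positive charge and is joined to N9; N9 bears the formal negative charge and the methyl group. In `CC(=O)[C:6]#[CH:3]`, C6 carries the acetyl group and a triple bond to C3, and C3 carries a hydrogen atom. The drawing pairs the ends: C1 meets C3, and N9 meets C6. Two bonds form, C1-C3 and N9-C6.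

The product `CC(=O)[c:6]1[cH:3][c:1](C(C)(C)C)[n:4][n:9]1C` holds a five-membered ring. Its atoms run C1, N4, N9, C6, C3 and back to C1. C3 lies between C1 and C6 and keeps its hydrogen atom; the acetyl group stands on C6, beside N9, and the tert-butyl group on C1, beside N4. The methyl group stays on N9, and N4 carries no group. C1-N4 and C3-C6, triple as drawn on the left, stand as ring bonds on the right. The formal charges of N4 and N9 appear nowhere in the drawn ring.

Here the level is B3LYP-D3(BJ)/def2-SVP in the gas phase, energies are told in electronic energy and a barrier is measured from the complex of the two partners, save where something else is named. By bond order is meant the Wiberg bond order in the IAO basis, by charge the IAO charge. The path runs in one stage.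

How high is the barrier? The calculation finds a 3.1 kcal/mol barrier in electronic energy above the complex of the two partners at B3LYP-D3(BJ)/def2-SVP in the gas phase, and beside it stands a 5.7 kcal/mol barrier in electronic energy above the complex of the two partners at ωB97M-V/def2-TZVP//B3LYP-D3(BJ)/def2-SVP in the gas phase.

Where does the transition state lie? 13% of the stretch of the path in which the bonds change lies before the transition state. At the transition state the two forming bonds stand, on average, at 12% of their change in bond order; under 40% counts as early and over 60% as late, so it is early; the per cent of the stretch measures something else, the place on the way.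

Do C1-C3 and N9-C6 change together, or one after the other? Along the path N9-C6 lags behind C1-C3.

Which of the two is half changed at which place in the stretch? C1-C3 is half changed at 36% of the stretch of the path in which the bonds change, and N9-C6 is half changed at 61% of that stretch.

The pairs to watch now are C1 with C3 and N9 with C6. 50% into the stretch of the path in which the bonds change, the electronic energy at B3LYP-D3(BJ)/def2-SVP in the gas phase stands at 20.9 kcal/mol below the complex of the two partners; C1-C3 is 1.59 Å long (bond order 0.94), N9-C6 is 2.27 Å long (0.46).

Then look again at C1-C3 and N9-C6. 98% into that stretch the energy stands at -88.0 kcal/mol; C1-C3 is 1.45 Å long (bond order 1.26), N9-C6 is 1.38 Å long (1.20). At 98% of that stretch the path is not yet at its end: the energy there lies 22.8 kcal/mol above the minimum at the product end of the path. The calculation gives a reaction energy of -110.8 kcal/mol in electronic energy between the minima at the two ends of the path at B3LYP-D3(BJ)/def2-SVP in the gas phase.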